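The bonds to break in `C=CC(=O)[C@@H]1C[C@H:4]2[N:2]=[N:9][C@@H:8]1[CH:3]=[N:5]2>>C=CC(=O)[C@@H]1C[CH:4]=[N:5][CH:3]=[CH:8]1.[N:9]#[N:2]` are C8-N9 and N2-C4. As drawn, from left to right, this step is a retro-Diels-Alder loss of dinitrogen from the bicyclic adduct of an azine and an alkene. The molecule on the left has two bridgehead carbons, C4 and C8, each carrying one hydrogen. Three bridges of two atoms link them. In one, N2 stands on C4 and N9 on C8, with a double bond between the two nitrogens. In another, N5 stands on C4 and C3 on C8, with a double bond between them, and C3 carries one hydrogen. The third bridge is all carbon: a methylene on C4 and, on C8, a ring carbon bearing one hydrogen and a vinyl ketone group. On the right stand two molecules. One is dinitrogen, built from N2 and N9, and N9-N2 rises to a triple bond. The other is a six-membered ring of five carbons and one nitrogen, N5. No two atoms that are apart on the left are joined on the right; the new bonding lies between neighbours. C4-N5 rises to a double bond, C8-C3 rises to a double bond, and N5-C3 drops to a single bond. The N5-C3 bond stands between those two double bonds. The hydrogen on C4 and the methylene are C4's remaining partners, and C8 keeps the hydrogen and the ketone-bearing carbon as its own. The geometries come from B3LYP-D3(BJ)/def2-SVP and stay the same at both levels; all energies are electronic energies in the gas phase; by reaction energy is meant the difference between the separate, relaxed molecules of the two sides. The reaction energy of this step is -30.5 kcal/mol at B3LYP-D3(BJ)/def2-SVP, -33.2 kcal/mol at ωB97M-V/def2-TZVP, a shift of -2.7 kcal/mol. Among the 538 steps counted for this class, the median shift is -3.1 kcal/mol and eight of ten fall between -3.6 kcal/mol and -2.4 kcal/mol; among those counted, this step lies inside that span. For a further step in this class, its reaction energy at B3LYP-D3(BJ)/def2-SVP less 3.1 kcal/mol stands for the one at ωB97M-V/def2-TZVP, with a margin of 0.7 kcal/mol, that span's farthest reach from its median; that margin is on the change of level alone. Worked on this step, -30.5 kcal/mol less 3.1 kcal/mol makes -33.6 kcal/mol, where ωB97M-V/def2-TZVP gives -33.2 kcal/mol, 0.4 kcal/mol away, inside the margin.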